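`C[N:3]([CH2:5][CH:8]=[CH2:6])[C:7](c1ncco1)=[CH2:2]`

Six atoms carry every change in this step, and a sceptic names them one by one: C2, C7, N3, C5, C8 and C6. In the reactant `C[N:3]([CH2:5][CH:8]=[CH2:6])[C:7](c1ncco1)=[CH2:2]` they stand in an open chain. N3 holds a methyl group, the allyl arm that begins at C5, and the vinylic carbon C7, which also bears the oxazolyl ring and the methylene end C2. In the product `C/[N:3]=[C:7](/c1ncco1)[CH2:2][CH2:6][CH:8]=[CH2:5]` the chain is joined the other way round. C2-C6 forms. N3-C5 breaks. C7-N3 rises to a double bond and C5-C8 rises to a double bond, while C2-C7 drops to a single bond and C8-C6 drops to a single bond. At the saddle point the reacting atoms form a ring of six atoms, and the calculation finds it as a chair.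

So much can be read from the structures. What has to be known next is how high the saddle point lies above the reactant, and how the number depends on the level that is asked. A convention must be settled beforehand: energies are given in electronic energy at B3LYP-D3(BJ)/def2-SVP in the gas phase, unless something else is named, and a barrier is counted from the reactant at its lowest located minimum. The saddle point and the minima on both sides were optimised at B3LYP-D3(BJ)/def2-SVP, and every other level named below is a single point on those structures.

What does the geometry's own level say of the climb? The optimised structures yield a barrier in electronic energy above the reactant at its lowest located minimum at B3LYP-D3(BJ)/def2-SVP in the gas phase that comes to 32.8 kcal/mol. And where does the product end up? The calculation gives a reaction energy of -6.6 kcal/mol in electronic energy between the separate, relaxed molecules of the two sides at B3LYP-D3(BJ)/def2-SVP in the gas phase.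

Now the basis set is exchanged and the rest of the name is kept. What comes of the barrier then? The single points return a barrier in electronic energy above the reactant at its lowest located minimum at B3LYP-D3(BJ)/6-31G(d)//B3LYP-D3(BJ)/def2-SVP in the gas phase that comes to 29.2 kcal/mol. Against the starting value, in electronic energy in the gas phase, the change from B3LYP-D3(BJ)/def2-SVP to B3LYP-D3(BJ)/6-31G(d)//B3LYP-D3(BJ)/def2-SVP lowers the barrier, counted from the reactant at its lowest located minimum, by 3.6 kcal/mol. For the two sides the same level has a reaction energy of -9.5 kcal/mol in electronic energy between the separate, relaxed molecules of the two sides at B3LYP-D3(BJ)/6-31G(d)//B3LYP-D3(BJ)/def2-SVP in the gas phase.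

What of the triple-zeta set? Here the computed figure is a barrier in electronic energy above the reactant at its lowest located minimum at B3LYP-D3(BJ)/def2-TZVP//B3LYP-D3(BJ)/def2-SVP in the gas phase that comes to 31.3 kcal/mol. As for the shift, in electronic energy in the gas phase, the change from B3LYP-D3(BJ)/def2-SVP to B3LYP-D3(BJ)/def2-TZVP//B3LYP-D3(BJ)/def2-SVP lowers the barrier, counted from the reactant at its lowest located minimum, by 1.5 kcal/mol. The product stands at a reaction energy of -8.2 kcal/mol in electronic energy between the separate, relaxed molecules of the two sides at B3LYP-D3(BJ)/def2-TZVP//B3LYP-D3(BJ)/def2-SVP in the gas phase.

One question is left: what does a level say that differs in both parts of its name? For this saddle point it yields a barrier in electronic energy above the reactant at its lowest located minimum at M06-2X/6-311+G(d,p)//B3LYP-D3(BJ)/def2-SVP in the gas phase that comes to 33.5 kcal/mol. Between the two sides it finds a reaction energy of -7.6 kcal/mol in electronic energy between the separate, relaxed molecules of the two sides at M06-2X/6-311+G(d,p)//B3LYP-D3(BJ)/def2-SVP in the gas phase. Set beside the geometry's own level, in electronic energy in the gas phase, the change from B3LYP-D3(BJ)/def2-SVP to M06-2X/6-311+G(d,p)//B3LYP-D3(BJ)/def2-SVP moves the barrier, counted from the reactant at its lowest located minimum, by 0.7 kcal/mol, which counts as about the same.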